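`O=[C:1]=[CH2:5].C[Si](C)(C)[C:7]#[CH:6]`

Which bonds have to be made here, and which lose bond order: C5-C6, C1-C7, C5-C1 and C7-C6? Read them off the reaction as drawn: `O=[C:1]=[CH2:5].C[Si](C)(C)[C:7]#[CH:6]>>C[Si](C)(C)[C:7]1=[CH:6][CH2:5][C:1]1=O`. The step drawn here, read from left to right, is a [2+2] cycloaddition of a ketene with an alkyne to a cyclobutenone.

What are the two molecules? The ketene, `[CH2:5]=[C:1]=O`, is a chain of three heavy atoms: oxygen, C1 and C5. You see C1 in the middle, with a double bond to oxygen on one side and a double bond to C5 on the other, and it carries no hydrogen. C5 is the methylene end, with two hydrogens. The alkyne, `[CH:6]#[C:7][Si](C)(C)C`, has its triple bond between C7 and C6. What sits on those two carbons? C6 carries one hydrogen. C7 carries the silicon of a trimethylsilyl group, and that silicon has three methyl groups on it.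

Now pair the atoms. Two bonds form. C5-C6 is a new bond from the methylene end of the ketene to the hydrogen-bearing carbon of the alkyne. C1-C7 is a new bond from the middle carbon of the ketene to the silicon-bearing carbon. What happens to the old bonds between these atoms? C5-C1 drops to a single bond, and C7-C6 drops to a double bond. And what is new in the product, `C[Si](C)(C)[C:7]1=[CH:6][CH2:5][C:1]1=O`? It has a four-membered ring of C1, C5, C6 and C7, in which C1 is a carbonyl carbon, C5 a ring methylene, and C6 and C7 the two ends of the ring's double bond, with the hydrogen on C6 and the trimethylsilyl group on C7.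

Geometries from B3LYP-D3(BJ)/def2-SVP; on them electronic energies in the gas phase, barriers from the separated molecules. Between B3LYP-D3(BJ)/def2-SVP and B3LYP-D3(BJ)/def2-TZVP this step's barrier moves by +3.7 kcal/mol: from 23.5 kcal/mol to 27.2 kcal/mol. Its class, 51 steps computed alike, has a median of +2.9 kcal/mol for that change, with eight of ten from +2.2 kcal/mol to +3.8 kcal/mol: this step lies inside that span. The barrier at B3LYP-D3(BJ)/def2-SVP with the class's median added came within 0.9 kcal/mol of the barrier at B3LYP-D3(BJ)/def2-TZVP in eight of ten or more of these steps: allow for as much on a next step of the class. For this step the sum is 26.4 kcal/mol and the barrier at B3LYP-D3(BJ)/def2-TZVP 27.2 kcal/mol: 0.8 kcal/mol apart, within the allowance; with nothing added the two barriers lie 3.7 kcal/mol apart; this step is itself among the 51 steps counted.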